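`Cl/[C:2]([CH:8]=[CH2:4])=[CH:1]/[CH3:6]`

In the structure on the left, the chlorine sits on C2, which is joined by a double bond to C1 and by a single bond to C8. C8 is doubly bonded to the terminal methylene carbon C4, so C2 carries a vinyl group as well as the chlorine. C1 carries the methyl carbon C6, and H6 is one of the hydrogens on that carbon. The reaction as drawn is `Cl/[C:2]([CH:8]=[CH2:4])=[CH:1]/[CH3:6]>>Cl/[C:2](=[CH:8]/[CH3:4])[CH:1]=[CH2:6]`. Read from the drawing, H6-C4 forms and H6-C6 breaks. C6-C1 rises to a double bond, C1-C2 drops to a single bond, C2-C8 rises to a double bond and C8-C4 drops to a single bond.

As drawn, from left to right, this step is a [1,5]-sigmatropic hydrogen shift. The molecules on the two sides of this step are the same, though atoms have changed places: the step is degenerate.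

The forecaster reasoned that reactant and product were the same compound with the labels exchanged, so that the energy profile would be symmetric about its top. The forecaster concluded that the bond to C4 and the bond to C6 would change together, with neither leading. The transition state should stand midway along the path and so be central. One would expect a single smooth passage over the top, with no intermediate on the way. The forecaster argued that a strong carbon-hydrogen bond would have to stretch on the way up. It assumed that the chlorine on C2 would perturb the transition state only slightly. It guessed a barrier from these two considerations.

Charges are IAO charges and bond orders are Wiberg bond orders in the IAO basis. The setting, unless another is named: electronic energy, B3LYP-D3(BJ)/def2-SVP, the gas phase, with a barrier measured from the minimum at the reactant end of the path.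

For H6 and its two neighbours C6 and C4, the calculation finds that at 3% of the stretch of the path in which the bonds change, the electronic energy at B3LYP-D3(BJ)/def2-SVP in the gas phase is 13.5 kcal/mol above the minimum at the reactant end of the path, with H6-C4 at 2.01 Å (bond order 0.05), H6-C6 at 1.11 Å (0.89).

Where does the transition state lie? The transition state is reached at 50% of the stretch of the path in which the bonds change. The blind forecast that the transition state would be central holds: early or late is judged here by the bond orders: on average the two forming and breaking bonds have come 50% of their way at the transition state (early under 40%, late over 60%), which makes it central; the place on the way, in per cent of the stretch, is a second measure.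

Do the bonds to H6 change together, or one after the other? The blind forecast that the two bonds would change together along the path is left without a verdict here. For the two bonds at H6, H6-C6 is half changed at 49% of the stretch of the path in which the bonds change, and H6-C4 is half changed at 51% of that stretch.

How high is the transition state? The calculation gives a 37.6 kcal/mol barrier in electronic energy above the minimum at the reactant end of the path at ωB97M-V/def2-TZVP//B3LYP-D3(BJ)/def2-SVP in the gas phase. Along the path itself it comes to a 33.6 kcal/mol barrier in electronic energy above the minimum at the reactant end of the path at B3LYP-D3(BJ)/def2-SVP in the gas phase. The blind forecast of 34.0 kcal/mol for the barrier in electronic energy above the minimum at the reactant end of the path at B3LYP-D3(BJ)/def2-SVP in the gas phase came out 0.4 kcal/mol too high, which counts as a hit.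

On the course of the path as a whole, the blind forecast that the path would run in one stage holds: the path runs in one stage.

On the far side of the top, the atoms to look at are again H6, C4 and C6, and at 73% of the stretch of the path in which the bonds change, the electronic energy at B3LYP-D3(BJ)/def2-SVP in the gas phase is 23.3 kcal/mol above the minimum at the reactant end of the path, with H6-C4 at 1.15 Å (bond order 0.81), H6-C6 at 1.77 Å (0.13). The point at 73% of that stretch is not the path's end: its energy stands 23.3 kcal/mol above the minimum at the product end of the path. The whole step has a 0.0 kcal/mol reaction energy in electronic energy between the minima at the two ends of the path at B3LYP-D3(BJ)/def2-SVP in the gas phase.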